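`C/[N:9]=[N+:7](\C)[N-:5]C(=O)C(F)(F)F.Cl[C:1]#[CH:8]>>C[N:9]1[N:7](C)[N:5](C(=O)C(F)(F)F)[CH:8]=[C:1]1Cl`

`C/[N:9]=[N+:7](\C)[N-:5]C(=O)C(F)(F)F.C[C:1]#[CH:8]>>C[N:9]1[N:7](C)[N:5](C(=O)C(F)(F)F)[CH:8]=[C:1]1C`

Read from left to right, both reactions drawn here are of one class: each is a 1,3-dipolar cycloaddition of an azimine to an alkyne.

Same in the chloro member and the methyl member: the azimine, a chain of three nitrogens. N9 carries a methyl group and is double-bonded to N7, which carries the second methyl group and the formal positive charge. N5 is singly bonded to N7, holds the formal negative charge and bears a trifluoroacetyl group. The partner is a terminal alkyne: C1 triple-bonded to C8, with a hydrogen on C8. Two bonds form in each reaction, N9-C1 and N5-C8, closing the nitrogen chain onto the alkyne. N9-N7 drops to a single bond and C1-C8 drops to a double bond; nothing breaks outright. The one change between the two is the group on C1. The chloro member has a chlorine atom there, the methyl member a methyl group. C1 is itself a reacting atom, gaining the bond to N9, and the group stays on it throughout. Products: a five-membered ring of N9, N7, N5, C8 and C1, formal charges gone, the three nitrogens keeping their substituents. The ring double bond is C1-C8, with the hydrogen on C8 next to N5 and the chloro or methyl group on C1 next to N9.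

The barriers are given in electronic energy, all of them at B3LYP-D3(BJ)/def2-SVP; a barrier means, for both members, the height above the separated molecules; no structure is optimised anew in the solvent model: the geometries are the gas-phase ones; gaps of 1.0 kcal/mol or less are left uncalled.

The chloro member's barrier stands at 6.3 kcal/mol and the methyl member's at 8.3 kcal/mol in the gas phase; the chloro member's is the lower by 2.0 kcal/mol.

In a conductor-like polarizable continuum model of acetonitrile the barrier is 11.6 kcal/mol for the chloro member and 13.5 kcal/mol for the methyl member, a gap of 1.9 kcal/mol with the chloro member as the lower.

From the gas phase to the conductor-like model of acetonitrile the chloro member's barrier moves by +5.3 kcal/mol and the methyl member's by +5.2 kcal/mol: the gap (the methyl member's barrier less the chloro member's) goes from +2.0 kcal/mol to +1.9 kcal/mol and so moves by 0.1 kcal/mol.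

With 354 pairs of 297 reactions of this class counted, the median size of a barrier's move is 3.7 kcal/mol, that of a gap's move 1.1 kcal/mol; 2.1 kcal/mol or less is the move of eight gaps in ten; where the gap is called in the gas phase, in 213 pairs, the order holds in the conductor-like model of acetonitrile in 173, turns in 2 and is too close to call in 38; this pair is one of those counted.

If a further pair of this class is in question, what the gap is in the gas phase serves as the estimate in the conductor-like model of acetonitrile, and eight of ten stay within 2.1 kcal/mol of that; the barriers themselves move at least twice as far: 3.7 kcal/mol in the median against 1.1 kcal/mol; none of these numbers says how accurate the continuum model is.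

With 0.1 kcal/mol, the move of this pair's gap lies within the allowance of 2.1 kcal/mol; the pair's order holds: the chloro member has the lower barrier in the gas phase and in the conductor-like model of acetonitrile.

How often such an estimate holds was counted on some computed cases of the class; for further cases it may hold less often.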